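I start with the drawings. The first reaction: `C[CH:11](C)[CH:1]=[O:2].O[CH:10]=[O:3]>>C[C:11]1(C)[O:3][CH:10](O)[O:2][CH2:1]1`. The second reaction: `N=[C:5](N)[NH2:12].C/[CH:13]=[CH:8]\O>>[H]/N=[C:5](/N)[CH:13](C)[CH:8](O)[NH2:12]`. Between the aldehyde that closes a ring with formic acid and the guanidine that adds across an enol, which has the higher barrier in electronic energy, which in free energy, and how does the gap between the two change from the one kind to the other?

I take the left side of the first reaction. One molecule is the aldehyde `C[CH:11](C)[CH:1]=[O:2]`. C1 is the aldehyde carbon, with a double bond to O2 and one hydrogen. C11 stands next to it. C11 carries two methyl groups and one hydrogen, H11. The partner is formic acid, `O[CH:10]=[O:3]`. C10 carries a double bond to O3, a hydroxy group and a hydrogen of its own. I count heavy atoms: five in the aldehyde, three in the acid. I count bonds to hydrogen: eight in the aldehyde, two in the acid.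

Now the right side, `C[C:11]1(C)[O:3][CH:10](O)[O:2][CH2:1]1`. One molecule, with a ring in it. I walk round the ring: C11, O3, C10, O2, C1, and back to C11. Five ring atoms, three carbons and two oxygens. C10 keeps its hydroxy group and its hydrogen, and both ring oxygens are bound to it. C11 keeps both methyl groups and now bears O3. C1 is a methylene carbon now, with two hydrogens, one of them the former H11. The four carbons of the aldehyde stay linked.

Bond by bond, then. C11-O3 forms. C10-O2 forms. Both of these join the two molecules. C1-H11 forms, inside the aldehyde's own atoms. C11-H11 breaks. Three bonds form and one breaks. C10-O3 drops to a single bond. C1-O2 drops to a single bond. Both carbon-oxygen double bonds of the left side are gone on the right. H11 has moved one carbon along, from C11 to C1. The reacting atoms form a ring of six atoms at the saddle point: C1, O2, C10, O3, C11, H11.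

I turn to the left side of the second reaction. One molecule is guanidine, `N=[C:5](N)[NH2:12]`. C5 is its one carbon. It bears three nitrogens: one by a double bond, one as an amino group, and N12, a second amino group. The partner is the enol `C/[CH:13]=[CH:8]\O`. C8 and C13 share a double bond. C8 carries a hydroxy group and one hydrogen. C13 carries a methyl group and one hydrogen. Heavy atoms: four in guanidine, four in the enol. Bonds to hydrogen: five in guanidine, six in the enol.

The right side is `[H]/N=[C:5](/N)[CH:13](C)[CH:8](O)[NH2:12]`. One molecule again, and this time an open chain. C5 keeps its double bond to nitrogen and its other amino group. Its third neighbour is now C13 in place of N12. C13 keeps its methyl group and its hydrogen. C8 keeps its hydroxy group and its hydrogen and now bears N12 as well. N12 still has both of its hydrogens.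

Bond by bond again. C13-C5 forms. C8-N12 forms. Both of these join the two molecules. C5-N12 breaks, inside guanidine. C8-C13 drops to a single bond. Two bonds form and one breaks. N12 has moved from C5 to C8. The four atoms C5, N12, C8 and C13 are the reacting atoms, and they form a ring of four atoms at the saddle point.

Now I lay the drawings side by side. Each has eight heavy atoms on the left. Each ends as one molecule. The first reaction ends in a ring, the second reaction in a chain. In the first reaction two double bonds become single, in the second reaction one does. Six reacting atoms in one ring, four in the other. In each drawing the count of bonds to hydrogen on the right equals the count on the left. I look at the hydrogens. H11 changes partners in the aldehyde's reaction. In the guanidine's reaction each hydrogen stays on its atom. Read off the two drawings, one or more of the bonds that form or break in the first reaction end at a hydrogen atom, in the second reaction none does; both start from two molecules and end as one; the two are paired because their electronic barriers lie within 5.0 kcal/mol, their heavy atoms within three, they share no molecule and are not of one class.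

The level is ωB97M-V/def2-TZVP on geometries from B3LYP-D3(BJ)/def2-SVP in the gas phase throughout; each barrier is counted from the separated molecules. A frequency calculation at B3LYP-D3(BJ)/def2-SVP gives the zero-point and thermal terms; the temperature is 298.15 K. I take the aldehyde with formic acid, then guanidine with the enol. For the first reaction, in kcal/mol: 57.4 in electronic energy, 56.2 with zero-point energy, 55.7 as an enthalpy, 68.7 as a free energy (harmonic, 1 atm), 66.8 as a free energy (low modes after Grimme, 1 M). The barrier of the second reaction, kind by kind, in kcal/mol: 61.5 (electronic energy), 62.4 (with zero-point energy), 61.4 (enthalpy), 75.6 (free energy, harmonic, 1 atm), 73.8 (free energy, low modes after Grimme, 1 M).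

Two molecules on the left of each arrow, one on the right: I read that off both drawings again. Moving the standard state from 1 atm to 1 M lowers both free-energy barriers by 1.9 kcal/mol at 298.15 K (RT ln 24.46): in each reaction two molecules become one saddle point. What is left of the last step once the standard state is set aside, 0.0 in the first reaction and +0.1 kcal/mol in the second, is the low modes' treatment after Grimme.

In electronic energy the second reaction's barrier is the higher by 4.1 kcal/mol, in free energy (low modes after Grimme, 1 M) by 7.0 kcal/mol: the gap has grown by 2.9 kcal/mol. Zero-point energy changes the first reaction's barrier less the second's by -2.1, the step to enthalpy by +0.5, the step to free energy by -1.2 and the last step by -0.1 kcal/mol: -2.9 kcal/mol in all, from -4.1 kcal/mol in electronic energy to -7.0 kcal/mol in free energy (low modes after Grimme, 1 M); a plus raises the first reaction's barrier against the second's. Of the four steps zero-point energy moves the gap most; that step leads in 57 of every 100 pairs of this kind (a hydrogen at the changing bonds in one reaction alone; both from two molecules to one) drawn as this one is, computed alike, in which one step leads at all. Adding zero-point energy moves the first reaction's barrier by -1.2 and the second reaction's by +0.9 kcal/mol: the first reaction's step is the lower by 2.1 kcal/mol.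

Of the aldehyde's bonds, C11-H11 is the one that breaks, and it sits on the carbon that carries both methyl groups, right beside the aldehyde carbon C1. In the calculation, above 2,500 cm-1 the first reaction has ten modes in the two separate molecules and nine at the saddle point, the second eleven and eleven; in both the first count equals the number of bonds to hydrogen atoms; in the first reaction one bond to hydrogen breaks, C11-H11, and one such mode is missing at the saddle point; in the second reaction none breaks and none is missing. With the stretches of bonds to hydrogen set beside everything else, the modes above 2,500 cm-1 move the first reaction's barrier by -4.1 and the second's by -0.8 kcal/mol: the first reaction's part is the lower by 3.3 kcal/mol; all other modes together move the first's by +2.9 and the second's by +1.7 kcal/mol.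

On the drawing, H11 travels from C11 to C1 in the aldehyde's reaction, and in this pair, as in 67 of 100 of its kind, the lower zero-point step is that of the reaction with a hydrogen among the atoms whose bonds form or break; here every pair of the kind is counted, whichever step leads, and only the two zero-point steps are compared. Stretches of bonds to hydrogen make up the modes above 2,500 cm-1; the first reaction's saddle point has one such stretch fewer than the two separate molecules, that of the bond to hydrogen that breaks, and that stretch's zero-point energy comes off the barrier; of the 3.3 kcal/mol that the modes above 2,500 cm-1 put between the two zero-point steps, all other modes together take back 1.2 kcal/mol.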